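The bonds to be made and the bond to be broken carry their atom labels in this reaction: `N#CC[C:5]#[CH:8].C[BH:3]C>>C[B:3](C)/[CH:8]=[CH:5]/CC#N`. As drawn, from left to right, this step is a hydroboration of an alkyne by a free monomeric borane, boron and hydrogen adding to one side over four centres.

C8-B3 and C5-H3 are the new bonds on the product side, and B3-H3 is gone, with H3 passing from B3 to C5. On the left stand two molecules. The first is a nitrile, a carbon chain with a cyano group at one end, a terminal alkyne at the other and a methylene group between them. C8 is the terminal alkyne carbon, bearing one hydrogen, and C5 is the inner alkyne carbon, bearing the methylene group. The other molecule is dimethylborane, with two methyl groups and H3 on B3. On the right stands one molecule, an alkenylborane. C8 now bears B3 and its hydrogen, C5 bears the former H3 and the methylene group, and a double bond joins the two carbons. As drawn, B3 and the methylene group stand on opposite sides of that double bond.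

Electronic energies in the gas phase are used throughout; one set of geometries, optimised at B3LYP-D3(BJ)/def2-SVP, serves both levels; each reaction energy is taken between the separate, relaxed molecules of the two sides. This step's reaction energy reads -57.9 kcal/mol at B3LYP-D3(BJ)/def2-SVP and -53.9 kcal/mol at B3LYP-D3(BJ)/def2-TZVP, a shift of +4.0 kcal/mol. In this class, with 104 steps counted, the median shift is +4.4 kcal/mol and eight of ten fall between +4.0 kcal/mol and +5.3 kcal/mol; among those counted, this step lies at the lower end of that span. With a further step of this class in hand, add 4.4 kcal/mol to the value at B3LYP-D3(BJ)/def2-SVP, and the result estimates that step's reaction energy at B3LYP-D3(BJ)/def2-TZVP; 0.9 kcal/mol is the margin, as far as that span reaches from the median; the margin tells how well the one level can stand in for the other in this class, not how accurate either is. For this step the rule yields -57.9 kcal/mol plus 4.4 kcal/mol, that is -53.5 kcal/mol, against -53.9 kcal/mol at B3LYP-D3(BJ)/def2-TZVP, a gap of 0.4 kcal/mol, inside the margin.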